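At the reactant end of the path no bond has started to change, and the molecule stands as drawn on the left of this reaction: `C[Si](C)(C)O[C:3]1=[CH:4][CH:1]=[CH:9][C@@H:8]1[SiH3:2]>>C[Si](C)(C)O[C@@:3]1([SiH3:2])[CH:4]=[CH:1][CH:9]=[CH:8]1`. The step drawn here, read from left to right, is a [1,5]-sigmatropic shift of a silyl group around a cyclopentadiene ring.

Take the left side atom by atom. It holds a ring of five carbons, and going round it the atoms run C3, C4, C1, C9, C8 and back to C3. Two ring bonds are double: C3-C4 and C1-C9. C8 is the one ring carbon with four single bonds. It carries a hydrogen and the silyl group, whose silicon, Si2, holds three hydrogens and nothing else besides C8. C4, C1 and C9 carry one hydrogen each. C3 carries no hydrogen. Its substituent is an oxygen, and that oxygen holds a trimethylsilyl group, a second silicon with three methyl groups on it. That oxygen and its trimethylsilyl group are drawn the same on both sides of the arrow. C3 and C8 are ring neighbours, so the silyl group on C8 and the oxygen on C3 stand on adjacent carbons at the start.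

Now read the arrow from left to right. Si2 leaves C8 and attaches to C3: the Si2-C8 bond breaks and the new Si2-C3 bond forms. That makes one bond formed and one broken, and both belong to the same silicon. The ring answers in the same step. C3-C4 drops to a single bond, and C1-C9 drops to a single bond. C4-C1 rises to a double bond, and C8-C9 rises to a double bond. No ring bond is cut, and the right side still has its ring of five carbons.

On the right, C3 has four single bonds, to the oxygen, Si2, C4 and C8. It now bears the trimethylsilyloxy group and the silyl group on the one carbon. C8 keeps its hydrogen and has a double bond to C9. C4, C1, C9 and C8 each carry one hydrogen. So the carbon that Si2 leaves bears a hydrogen, and the carbon that Si2 reaches bears the oxygen substituent.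

At B3LYP-D3(BJ)/def2-SVP in the gas phase: electronic energies, counted from the minimum at the reactant end of the path; a bond's progress is the share made of its change in Wiberg bond order between the path's two ends. 19.9 kcal/mol up to the saddle point, +10.4 kcal/mol from end to end of the path. The saddle point in numbers: Si2-C3 2.14 Å (bond order 0.45) and Si2-C8 2.23 Å (bond order 0.37). 58%: so far, on the mean, the two forming and breaking bonds have come at the saddle point; over 152 steps of the class, computed alike, the median is 51%, and the middle eight tenths run from 49% to 54%: this step lies over the upper end of that span. Halved at the median of their reaction energies, +1.4 kcal/mol, these steps show a median of 50% at the saddle points of the half with the lower reaction energies and of 52% in the other half: in this class the bonds have come less far at the saddle points of the steps with the lower reaction energies; this step is of the half with the higher reaction energies. Its class beside two others computed alike, in the order of their median reaction energies; each gives that median and the median of how far the bonds have come at the saddle points: 405 steps of the kind a 1,3-dipolar cycloaddition of a sulfine (a thiocarbonyl oxide) to an alkyne: -57.5 kcal/mol, 30%; 165 steps of the kind a hetero-Diels-Alder reaction of a heterodiene with an alkene: -29.0 kcal/mol, 35%; this step's own class, 152 steps: +1.4 kcal/mol, 51%. A next step of this step's class has 3 points to allow for around the class's median: eight of ten or more of its steps keep within that; less far the lower that next step's reaction energy. At the more reliable ωB97M-V/def2-TZVP the median reaction energy for the 1,3-dipolar cycloaddition of a sulfine to an alkyne would be about -50 kcal/mol in place of -57.5 kcal/mol.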